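Let us stand where the forecaster stood, with nothing on the board but the structures. Here they are: `O[C@H]1[C@@H]([C@@H]([C@H](O[C@@H]1CO)OC)O)[N:3](CCC[CH2:6][Br:8])[C@@H]1[C@@H]([C@H]([C@@H](C(=C1)CO)O)O)O>>C([C@@H]1[C@H]([C@@H]([C@H](O)[C@@H](OC)O1)[N+:3]1([CH2:6]CCC1)[C@@H]1[C@@H]([C@H]([C@@H](C(=C1)CO)O)O)O)O)O.[Br-:8]`. In kind, the step is a displacement of bromide by an amine of the same chain, which closes a ring.

The forecaster thought at once of charge: a neutral molecule would give a quaternary ammonium and bromide pair. It reasoned that this separation of charge would be costly in the gas phase. The forecaster argued that closing a five-membered ring should freeze few rotors. It expected the short tether to bend the line through nitrogen, C6 and bromine only somewhat. A primary carbon and a good leaving group should help as well. Against all this, the forecaster reasoned that the sugar and the unsaturated cyclitol on N3 would make the quaternary centre costly to form.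

Then it turned to the many hydroxyl groups. The forecaster expected them to offset much of the penalty for separating charge. It pictured some of them reaching toward the departing bromine as a built-in shell of weak contacts. That should bring the barrier well below that of a simple amine and alkyl bromide in the gas phase. Reorganising those hydroxyl groups and losing chain freedom should add a small cost.

For the geometry, the forecaster expected C6-Br8 to be greatly stretched at the saddle point. It reasoned that much of the negative charge would sit on the departing bromine. The forecaster thought N3-C6 would be fairly advanced. The two ring substituents on nitrogen should keep that bond from being shorter.

Now we turn to the calculation. Behind coordinates and energies stands OrbMol v2, a neural network potential. The zero is the path's first minimum, in gas-phase free energy (298 K, 1 atm, low modes treated after Grimme).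

For this ring closure we get a barrier that comes to 29.9 kcal/mol. The blind forecast of 22.0 kcal/mol for the barrier ended up 7.9 kcal/mol too low. Next comes a reaction energy that comes to 10.0 kcal/mol from the first minimum to the last, with the products together as an ion pair. The barrier comes from one starting conformer.

Let us take the carbon-bromine bond. The reactant has C6-Br8 measuring 1.95 Å at the path's start. The saddle point has C6-Br8 of length 2.56 Å at the transition state. The forecast of 2.60 Å for C6-Br8 proved 0.04 Å too long.

We can put the two bonds side by side at the saddle point. Bond orders are of Wiberg's kind, computed with GFN2-xTB. On that count we read a bond order of 0.53 for C6-Br8 in the transition structure, beside a bond order of 0.32 for N3-C6.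

Now the new bond to nitrogen. The product has N3-C6 measuring 1.54 Å at the path's end. The saddle point has N3-C6 measuring 2.09 Å in the transition structure. The guess of 2.05 Å for N3-C6 turned out 0.04 Å too short. The potential imitates ωB97M-V with def2-TZVPD. The uphill reaction energy belongs to the gas phase. A polar solvent stabilises the ammonium and bromide ions, and there such a ring closure runs downhill.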